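`N#Cc1cccc([SiH2:3][CH2:1][C:4]#[N:7])c1`

A: Start with silicon. Si3 carries two hydrogens and an aryl ring with a cyano group in the meta position, and its remaining bond goes to the methylene carbon C1. C1 is joined to C4, the carbon of a second cyano group, and that group ends in N7.

B: And the step itself?

A: Drawn out, it is `N#Cc1cccc([SiH2:3][CH2:1][C:4]#[N:7])c1>>N#Cc1cccc([SiH2:3][N:7]=[C:4]=[CH2:1])c1`. The step drawn here, read from left to right, is a 1,3 shift of silicon from carbon to nitrogen in alpha-silyl nitriles.

B: What does the drawing demand of the bonds?

A: Si3-N7 forms and Si3-C1 breaks. C1-C4 rises to a double bond, and the triple bond C4-N7 drops to a double bond. On the right-hand side C1 is a methylene end, and Si3 keeps its hydrogens and its aryl ring.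

B: Would all of that happen in one motion?

A: The forecaster reasoned that silicon would tolerate a fifth partner. It expected Si3 to be bound to C1 and N7 at once, through a single transition state with no intermediate.

B: And would the two silicon bonds keep pace?

A: The forecaster concluded that they would change together, with silicon holding both partners.

B: Where would the transition state sit?

A: The forecaster judged that the reaction would be uphill, so the transition state should be late.

B: And the cost?

A: It expected a real cost from breaking a strong silicon-carbon bond with the triple bond partly unmade. The forecaster thought the electron-poor aryl group on Si3 would ease that cost slightly.

B: Now the calculation. What are its terms?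

A: Unless something else is named, an energy here is an electronic energy at B3LYP-D3(BJ)/def2-SVP in the gas phase and a barrier is counted from the minimum at the reactant end of the path. The charges are IAO charges and the bond orders are of Wiberg's kind, in the IAO basis.

B: Where do Si3-N7 and Si3-C1 stand at the opening of the stretch?

A: 1% of the way along the stretch of the path in which the bonds change, the electronic energy at B3LYP-D3(BJ)/def2-SVP in the gas phase lies 19.9 kcal/mol above the minimum at the reactant end of the path; Si3-N7 measures 2.82 Å (bond order 0.04), Si3-C1 measures 1.97 Å (0.77).

B: Where does the transition state lie?

A: The transition state is reached at 41% of the stretch of the path in which the bonds change. The blind forecast that the transition state would be late does not hold: judged by how far the bond changes have come at the transition state, 49% on average (under 40% early, over 60% late), the transition state is central; the per cent of the stretch says where it lies on the way, which is another measure.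

B: What does the climb to it cost?

A: For the climb, the calculation gives a barrier of 51.4 kcal/mol in electronic energy above the minimum at the reactant end of the path at ωB97M-V/def2-TZVP//B3LYP-D3(BJ)/def2-SVP in the gas phase. Beside it stands a barrier of 54.5 kcal/mol in electronic energy above the minimum at the reactant end of the path at B3LYP-D3(BJ)/def2-SVP in the gas phase. The blind forecast of 33.0 kcal/mol for the barrier in electronic energy above the minimum at the reactant end of the path at B3LYP-D3(BJ)/def2-SVP in the gas phase turned out 21.5 kcal/mol too low.

B: Do Si3-C1 and Si3-N7 change together, or one after the other?

A: At the transition state, Si3-C1 is further along than Si3-N7. Si3-C1 is half changed at 31% of the stretch of the path in which the bonds change, and Si3-N7 is half changed at 52% of that stretch. As to the sequence, the blind forecast that the two bonds would change together along the path is one that the numbers lean against: they put Si3-C1 ahead of Si3-N7, though not by enough on every measure for a firm call. The forecast that the path would run in one stage holds: the path runs in one stage.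

B: And Si3-N7 and Si3-C1 at the close of the stretch?

A: 98% of the way along the stretch of the path in which the bonds change, the electronic energy at B3LYP-D3(BJ)/def2-SVP in the gas phase lies 18.2 kcal/mol above the minimum at the reactant end of the path; Si3-N7 measures 1.79 Å (bond order 0.76), Si3-C1 measures 3.31 Å (0.04). The point at 98% of that stretch is not the path's end: its energy stands 9.5 kcal/mol above the minimum at the product end of the path. The step as drawn has an 8.7 kcal/mol reaction energy in electronic energy between the minima at the two ends of the path at B3LYP-D3(BJ)/def2-SVP in the gas phase.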